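`c1(csc(c1/[NH+:7]=[C:9](\c1ccc(cc1)F)C)C(=O)N/N=C/c1cnccc1)C.C[c:2]1[cH:8]cc[nH:5]1.c1cc(OP(Oc2ccccc2)([O-])=O)ccc1`

Study note: how high is the saddle point for joining C8 of the pyrrole to C9 of the substrate?

The step as drawn: `c1(csc(c1/[NH+:7]=[C:9](\c1ccc(cc1)F)C)C(=O)N/N=C/c1cnccc1)C.C[c:2]1[cH:8]cc[nH:5]1.c1cc(OP(Oc2ccccc2)([O-])=O)ccc1>>C(/c1cnccc1)=N\NC(=O)c1scc(C)c1[NH:7][C@@:9](C)([C@@H:8]1C=C[NH+:5]=[C:2]1C)c1ccc(cc1)F.O=P(Oc1ccccc1)(Oc1ccccc1)[O-]`

What happens here is an addition of an indole or pyrrole to an iminium ion, with a phosphate beside both.

Which groups stand next to the new bond? C9 carries a methyl group and a fluorophenyl ring, and it is double-bonded to N7. N7 carries one hydrogen and the thiophene ring, and in the substrate it bears the formal positive charge. In the pyrrole, C8 carries one hydrogen and is bonded to C2, and C2 carries the methyl group and is bonded to N5. The diphenyl phosphate is drawn unchanged on both sides.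

Now the bookkeeping. One bond forms as drawn, C9-C8, and no bond is drawn as breaking. C9-N7 drops to a single bond, C8-C2 drops to a single bond, and C2-N5 becomes a double bond. In the product, the formal positive charge stands on N5.

How long is the new bond at the saddle point? The computed structure shows C9-C8 at 1.92 Å in the transition state, next to C9-C8 at 1.59 Å at the path's end.

GFN2-xTB supplied the Wiberg bond orders.

How far has each of these four bonds changed at the saddle point? The new bond shows a bond order of 0.52 for C9-C8 at the saddle, and the iminium bond shows a bond order of 1.21 for C9-N7. Inside the pyrrole ring, the computation returns a bond order of 1.17 for C8-C2, beside a bond order of 1.46 for C2-N5.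

Now the energies: barriers count from the path's first minimum, in gas-phase free energy (low modes treated after Grimme, 298 K, 1 atm), where nothing else is named; at the start of the path the molecules form one complex.

The energies and geometries were taken from OrbMol v2, which is a neural network potential.

So how high? This step has a 24.2 kcal/mol barrier. The barrier rests on a single initial conformer.

And the products? They come with a 17.9 kcal/mol reaction energy, between the minima at either end, with the products together as an ion pair. The potential was trained to match ωB97M-V with def2-TZVPD. The energy of the saddle point was raised by four tenths of a kcal/mol, to match DFT on like steps.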